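`CCC/[CH:9]=[CH:4]/[O:5][CH2:2]/[CH:3]=[CH:1]\C`

A: Start at the two ends of the chain. C9 carries a propyl group and is doubly bonded to C4, and C4 is bound to O5. O5 is bound to the methylene carbon C2, C2 to C3, and C3 is doubly bonded to C1, which carries a methyl group.

B: How are the double bonds drawn?

A: The one between C9 and C4 is trans, and the one between C3 and C1 is cis. C2 and C3 carry nothing beyond hydrogen.

B: And what has to change?

A: The whole step is `CCC/[CH:9]=[CH:4]/[O:5][CH2:2]/[CH:3]=[CH:1]\C>>CCC[C@@H:9]([C@H:1](C)[CH:3]=[CH2:2])[CH:4]=[O:5]`. C9-C1 forms and O5-C2 breaks. C4-O5 rises to a double bond, and so does C2-C3. C9-C4 drops to a single bond, and so does C3-C1. The propyl group and the methyl group then stand on neighbouring carbons, joined by the new bond. C9 also bears the aldehyde carbon C4, and C1 bears the vinyl group made of C3 and C2.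

B: The same bonds change on every route, then. Where is the fork?

A: In the shape of the reacting ring of six atoms at the transition state. One path goes through a boat to `[CH2:2]=[CH:3][C@@H:1](C)[C@@H:9]([CH:4]=[O:5])CCC`, and the other goes through a chair to `[CH2:2]=[CH:3][C@H:1](C)[C@@H:9]([CH:4]=[O:5])CCC`. The two products differ in the configuration at C1.

B: What would one expect from the structures alone?

A: The forecaster expected that the chair path would have the lower barrier. It reasoned that a boat would bring eclipsed bonds across the ring and flagpole positions close together. The forecaster reasoned that this would cost energy even in an unsubstituted system. It thought that the alkyl groups on C9 and C1 would make the boat worse still. The forecaster judged that the cis methyl group on C1 could be accommodated in a chair. It reasoned that the gap would be the intrinsic chair preference plus an increment from the alkyl groups. Barriers are counted from the reactant at its lowest located minimum; unless something else is named they are given in electronic energy, in the gas phase, at ωB97M-V/def2-TZVP//B3LYP-D3(BJ)/def2-SVP. On the order of the two paths, the blind forecast that the chair path would have the lower barrier holds: the barrier in electronic energy above the reactant at its lowest located minimum at ωB97M-V/def2-TZVP//B3LYP-D3(BJ)/def2-SVP in the gas phase on the chair path, 32.0 kcal/mol, is lower than that on the boat path, 37.7 kcal/mol. As to the size, the blind forecast of 4.5 kcal/mol for the gap by which the chair path would lie below the other, both barriers taken in electronic energy above the reactant at its lowest located minimum at ωB97M-V/def2-TZVP//B3LYP-D3(BJ)/def2-SVP in the gas phase, came out 1.2 kcal/mol too small, which counts as a hit.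

B: Put the two barriers side by side once more, apart from the forecast.

A: The barrier in electronic energy above the reactant at its lowest located minimum at ωB97M-V/def2-TZVP//B3LYP-D3(BJ)/def2-SVP in the gas phase of the chair path lies 5.7 kcal/mol below that of the boat path. The chair path is favoured over the boat path, of the paths computed.

B: What sets the two saddle points apart?

A: The bond orders are of Wiberg's kind, in the IAO basis and the charges are IAO charges, at B3LYP-D3(BJ)/def2-SVP. Both saddle points hold the same six atoms in their ring. Taking the two paths side by side, the synchronicity at the boat transition state, 0.60, is smaller than that at the chair transition state, 0.69.

B: Where do the saddle points stand along their paths?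

A: The transition state is central in both paths.

B: Which has gone further on each path, the new bond or the old one?

A: Path by path, at the boat transition state, C9-C1 is less advanced than O5-C2, and at the chair transition state, C9-C1 is less advanced than O5-C2.

B: And the share of bond change and the charges on the four atoms at the ring's two junctions?

A: The two paths are about the same in the mean share of their change in bond order that the two forming and breaking bonds have made, the charge on C9, the charge on O5, the charge on C2 and the charge on C1, all at the transition state.

B: Now the two sides of each step. What separates reactant and product?

A: The boat path comes to a reaction energy on the boat path of -16.1 kcal/mol in electronic energy between the separate, relaxed molecules of the two sides at ωB97M-V/def2-TZVP//B3LYP-D3(BJ)/def2-SVP in the gas phase. The chair path comes to a reaction energy on the chair path of -17.1 kcal/mol in electronic energy between the separate, relaxed molecules of the two sides at ωB97M-V/def2-TZVP//B3LYP-D3(BJ)/def2-SVP in the gas phase.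

B: Is there a second pair of barriers to set beside the first?

A: The barrier in electronic energy above the reactant at its lowest located minimum at B3LYP-D3(BJ)/def2-SVP in the gas phase on the boat path, 31.2 kcal/mol, is higher than that on the chair path, 26.5 kcal/mol.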